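The forecaster's first thought on seeing the two structures would be of a shift of one carbon group joined to the closing of a small ring. Let us draw what it had before it. The reactant is `[H]/N=[C:6]([C:2](C)=[O:7])/[C:4](C)=N/[H]` and the product is `[H]/N=[C:6]1\[O:7][C:2]1(C)/[C:4](C)=N/[H]`. In the reactant C6 is bonded to C2 and to C4, and O7 is the carbonyl oxygen on C2. In the product C6, O7 and C2 make a ring of three atoms, and C4 stands on C2. Between the two pictures C6-C4 breaks, C2-C4 forms, and C6-O7 forms. The four reacting atoms make a ring of four at the saddle point.

Now the reasoning. The forecaster reasoned that the product would pay for a three-membered ring with an exocyclic double bond on one ring carbon. It reasoned that the reactant would enjoy delocalisation over its three double bonds. The forecaster concluded that giving up the one for the other should cost a great deal of energy, so that the product should lie high above the reactant. From this it expected a late transition state, that is, one that should look like the product. The forecaster pictured C4 shared between C2 and C6 while O7 would bridge the same two carbons from the other side. It thought that such a doubly bridged arrangement would have few sources of stabilisation, and that the methyl groups would give only some help. The forecaster therefore expected a very high barrier. It also expected the migrating carbon to be close to C2 and the oxygen to be near C6.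

We turn to the geometry of the saddle point. The calculation gives 1.86 Å for C2-C4 and 2.32 Å for C6-O7 and 2.17 Å for C6-C4 at the transition state. To say how much bonding goes with these distances we need a convention: charges are IAO charges and bond orders are Wiberg bond orders in the IAO basis, at B3LYP-D3(BJ)/def2-SVP on the data set's geometries. With that in hand, the calculation gives C2-C4 with a bond order of 0.47 at the transition state, C6-O7 with a bond order of 0.22 and C6-C4 with a bond order of 0.25. The carbonyl bond is also touched, and here the calculation gives C2-O7 with a bond order of 1.40. On how much of its change each bond has made: C6-C4 has made 75% of its change in bond order, and C2-C4 has made 48% of its change in bond order. For the bond to oxygen, C6-O7 has made 16% of its change in bond order. Over the set, on average the three forming and breaking bonds stand at 46% of their change in bond order. The charges at the same geometry come out as a charge of -0.60 e on O7 and a charge of 0.28 e on C2.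

Now we need energies, and we fix how they are quoted: barriers are counted from the reactant as the data set optimised it on its own; unless something else is named they are given in electronic energy, in the gas phase, at B3LYP-D3/TZVP. The energies are the RGD1 data set's own, at B3LYP-D3/TZVP; the set assigned the saddle point to this reaction with a trained classifier and reports no path followed from it at a DFT level; bond orders and charges are ours, at B3LYP-D3(BJ)/def2-SVP on the data set's geometries. For the forward direction the calculation gives a barrier of 62.9 kcal/mol in electronic energy at B3LYP-D3/TZVP in the gas phase (above the reactant as the data set optimised it on its own). Between the two sides it gives a reaction energy of 20.3 kcal/mol in electronic energy at B3LYP-D3/TZVP in the gas phase (between the molecules of the two sides, each as the data set optimised it on its own). For the way back it gives a reverse barrier of 42.6 kcal/mol in electronic energy at B3LYP-D3/TZVP in the gas phase (above the product as the data set optimised it on its own).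

That leaves the verdicts, item by item. On the height: the blind forecast of 50.0 kcal/mol for the barrier in electronic energy at B3LYP-D3/TZVP in the gas phase (above the reactant as the data set optimised it on its own) came out 12.9 kcal/mol too low. On the carbon-carbon bond that forms: the blind forecast of 2.00 Å for C2-C4 at the transition state came out 0.14 Å too long, which counts as a hit. On the bond from oxygen to C6: the forecast of 1.85 Å for C6-O7 came out 0.47 Å too short. On the place of the saddle point between the two sides: the blind forecast that the transition state would be late does not hold: the saddle point is central.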